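`CC[N:6]=[N+:4]=[N-:5].C[C:2](C1CCC1)=[CH2:7]`

With N6-C2 and N5-C7 to be made in `CC[N:6]=[N+:4]=[N-:5].C[C:2](C1CCC1)=[CH2:7]>>CC[N:6]1[N:4]=[N:5][CH2:7][C@@:2]1(C)C1CCC1`, what are the two molecules, and what does the drawing place at each reacting atom?

The step drawn here, read from left to right, is a 1,3-dipolar cycloaddition of an azide to an alkene.

One molecule is ethyl azide, a chain of three nitrogens, N6, N4 and N5, with the ethyl group on N6, the formal positive charge on N4 and the formal negative charge on N5. The other is an alkene whose double bond runs from C2 to C7: C2 carries a methyl group and a cyclobutyl group, and C7 is a methylene end. N6, the nitrogen with the ethyl group, bonds to the substituted carbon C2, and the terminal nitrogen N5 bonds to the methylene carbon C7. No bond breaks outright: N6-N4 drops to a single bond, and C2-C7 drops to a single bond. The product is a five-membered ring of N6, N4, N5, C7 and C2, with a double bond drawn between N4 and N5 and no formal charges. C2 is now bonded to four different groups and is drawn with one defined configuration.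

The geometries are those optimised in the gas phase, and a solvent model enters by single-point energies on them; as its zero a barrier has the separated molecules; one level serves throughout, B3LYP-D3(BJ)/def2-SVP, and the energies are electronic. For this step a barrier of 14.7 kcal/mol in a conductor-like polarizable continuum model of acetonitrile stands beside one of 13.7 kcal/mol in the SMD (solvation model based on density) continuum model of acetonitrile, and the shift is -1.0 kcal/mol. Among the steps counted for the class, 647 in all, the median of the shifts is -1.4 kcal/mol, and -1.7 kcal/mol to -1.0 kcal/mol is the span of eight in ten; this step, itself counted, lies at the upper edge of that span. Where a further step of this class comes in, the class's rule gives that step's barrier in the SMD model of acetonitrile as the one in the conductor-like model of acetonitrile less 1.4 kcal/mol; the margin on that is 0.4 kcal/mol, the farthest that the span runs from its median; the margin speaks of the shift alone and leaves open whether either model is right. On the present step 14.7 kcal/mol less 1.4 kcal/mol comes out at 13.3 kcal/mol; in the SMD model of acetonitrile the calculation finds 13.7 kcal/mol, a distance of 0.4 kcal/mol, inside the margin; the barrier in the conductor-like model of acetonitrile, left as it is, lies 1.0 kcal/mol from the value computed in the SMD model of acetonitrile. On the same geometries the more reliable ωB97M-V/def2-TZVP puts this step's gas-phase barrier 7.0 kcal/mol higher than B3LYP-D3(BJ)/def2-SVP does.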